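I read the drawing first. The two molecules are `[N:1]#[C:6][C:3]1(O)CC1` and `C[C:3]1([C:6]#[N:1])CC1`. Each has a cyclopropane ring. One ring carbon, C3, carries the cyano group through C6. The same carbon carries the group that varies: a hydroxy group in one member, a methyl group in the other. In both members C3-C6 breaks and C3-N1 forms. The cyano group ends up as an isocyano group. The varied group therefore stands directly on a reacting atom, the atom shared by both changing bonds.

Now I turn to what the structures suggested before any numbers. The forecaster pictured the cyanide fragment side-on to C3, bound through both ends. It reasoned that the electron pair of the breaking bond would stay with that fragment. C3 would then carry partial positive charge. The forecaster judged that the barrier would depend on how well the groups on C3 support that charge. A methyl group should give some support. A hydroxy group should give much more, through an oxygen lone pair donating into the emptying orbital on C3. The hydroxy hydrogen might also lean toward the loosened cyanide in a weak contact. The forecaster concluded that the hydroxy member would have the lower barrier. It guessed a size for the gap too.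

Energies come in here, and unless something else is named, an energy here is an electronic energy at ωB97M-V/def2-TZVP on geometries from B3LYP-D3(BJ)/def2-SVP in the gas phase, and a barrier is counted from the minimum at the reactant end of the path. First the direction. The blind forecast that the hydroxy member would have the lower barrier holds: the barrier in electronic energy above the minimum at the reactant end of the path at ωB97M-V/def2-TZVP//B3LYP-D3(BJ)/def2-SVP in the gas phase for the methyl member, 59.6 kcal/mol, is higher than that for the hydroxy member, 54.9 kcal/mol. The blind forecast of 4.0 kcal/mol for the gap by which the hydroxy member would lie below the other, both barriers taken in electronic energy above the minimum at the reactant end of the path at ωB97M-V/def2-TZVP//B3LYP-D3(BJ)/def2-SVP in the gas phase, came out 0.7 kcal/mol too small, which counts as a hit. I write down what the one change does: the barrier in electronic energy above the minimum at the reactant end of the path at ωB97M-V/def2-TZVP//B3LYP-D3(BJ)/def2-SVP in the gas phase of the hydroxy member lies 4.7 kcal/mol below that of the methyl member.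

Now I go to each transition state. The change sits on C3, so I ask about C3-N1 and then C3-C6, and the bond orders are of Wiberg's kind, in the IAO basis, at B3LYP-D3(BJ)/def2-SVP. The two members are about the same in the mean share of their change in bond order that the two forming and breaking bonds have made, the share of its change in bond order that C3-N1 has made and the share of its change in bond order that C3-C6 has made, all at the transition state.

How evenly do the two bonds change? The synchronicity at the transition state of the hydroxy member, 0.89, is smaller than that at the transition state of the methyl member, 0.95. Where does the saddle point sit on each path? The transition state is central in both members.

I commit to one more question: where does the step end? The reaction energy in electronic energy between the minima at the two ends of the path at ωB97M-V/def2-TZVP//B3LYP-D3(BJ)/def2-SVP in the gas phase for the methyl member, 20.2 kcal/mol, is higher than that for the hydroxy member, 17.9 kcal/mol.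

One look remains, at the energies on the geometry's own footing. The hydroxy member has a barrier of 58.5 kcal/mol in electronic energy above the minimum at the reactant end of the path at B3LYP-D3(BJ)/def2-SVP in the gas phase for the hydroxy member. The methyl member has a barrier of 64.0 kcal/mol in electronic energy above the minimum at the reactant end of the path at B3LYP-D3(BJ)/def2-SVP in the gas phase for the methyl member.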